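What can be read off the drawing alone? Partner A is `C[CH:4]=[N+:8]=[N-:9]`, which bears C4, N8 and N9, and partner B is `[CH2:2]=[C:6](C)[N+](=O)[O-]`, which bears C2 and C6. C4 carries a methyl group and a hydrogen, and it is joined through N8 to the terminal N9. C2 is a methylene end with nothing but hydrogens on it. C6 carries a methyl group and the nitro group. The product `C[C@H:4]1[CH2:2][C@:6](C)([N+](=O)[O-])[N:9]=[N:8]1` is a ring of five atoms. To reach it, C4-C2 forms and N9-C6 forms, and the double bonds drawn between C2 and C6 and between C4 and N8 drop to single bonds.

Which of the two new bonds should one bet on? The forecaster reasoned that the nitro group would make the alkene a strong acceptor and that the methyl group on the diazo carbon would raise the donor level of the dipole. It thought the interaction would be dominated by charge passing from the dipole carbon to the methylene end. The carbon-carbon contact was therefore expected to be the more developed one and the nitrogen-carbon contact the more distant one. The forecaster argued that the nitrogen end would be the poorer nucleophile and that it would have to close onto a carbon with four substituents. For the barrier, the forecaster thought that the donor and acceptor match should put it toward the bottom of the range it assumed for such cycloadditions.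

What has to be known next is the geometry of the saddle point, where the reacting atoms form a ring of five atoms. The optimised structure has 2.17 Å for C4-C2 and 2.48 Å for N9-C6 at the transition state. On the carbon-carbon distance, the forecast of 2.12 Å for C4-C2 is 0.05 Å shorter than the calculated value and counts as a hit. The forecast of 2.62 Å for N9-C6 is 0.14 Å longer than the calculated value and counts as a hit.

Distances are one gauge; how much bonding is there? A word on definitions: bond orders are Wiberg bond orders in the IAO basis and charges are IAO charges, at B3LYP-D3(BJ)/def2-SVP. By that gauge, C4-C2 stands at 37% of its change in bond order at the transition state, and N9-C6 stands at 19% of its change in bond order. As for the sequence, along the path N9-C6 lags behind C4-C2. Concerning the state of the two bonds: the blind forecast that C4-C2 would be further along than N9-C6 at the transition state holds: at the transition state, N9-C6 is less advanced than C4-C2. Does the change fall into separate phases? Along the path the bonds change in one stage.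

Which partner hands over electrons? In the calculation, partner A has given up 0.21 e of charge at the transition state.

Only now the height. The convention comes before any energy: what follows is electronic energy at B3LYP-D3(BJ)/def2-TZVP on geometries from B3LYP-D3(BJ)/def2-SVP in the gas phase wherever nothing else is named, with each barrier counted from the complex of the two partners. The climb comes out as a barrier in electronic energy above the complex of the two partners at B3LYP-D3(BJ)/def2-TZVP//B3LYP-D3(BJ)/def2-SVP in the gas phase that comes to 9.6 kcal/mol. Where does the step end? The ring lies at a reaction energy of -26.7 kcal/mol in electronic energy between the minima at the two ends of the path at B3LYP-D3(BJ)/def2-TZVP//B3LYP-D3(BJ)/def2-SVP in the gas phase. With the height in view, the blind forecast of 11.0 kcal/mol for the barrier in electronic energy above the complex of the two partners at B3LYP-D3(BJ)/def2-TZVP//B3LYP-D3(BJ)/def2-SVP in the gas phase lies 1.4 kcal/mol over the calculated value and counts as a hit. For steps of this kind the more reliable ωB97M-V/def2-TZVP puts the reaction energy about 12 kcal/mol lower than B3LYP-D3(BJ)/def2-TZVP does, which would make it about -39 kcal/mol for this step.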